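`COC(=O)[C:3]1=[C:10](C(F)(F)F)[N:9](C)[C:6](=[O:7])[C:1]1=O>>COC(=O)[C:3](/[C:10](C(F)(F)F)=[N:9]/C)=[C:1]=O.[C-:6]#[O+:7]`

`COC(=O)[C:3]1=[C:10](c2ccccc2Cl)[N:9](C)[C:6](=[O:7])[C:1]1=[O:2]>>COC(=O)[C:3](/[C:10](c1ccccc1Cl)=[N:9]/C)=[C:1]=[O:2].[C-:6]#[O+:7]`

As drawn, from left to right, either reaction is a loss of carbon monoxide from a pyrrole-2,3-dione to an imidoylketene.

The trifluoromethyl member and the 2-chlorophenyl member share one five-membered ring, made up of C1, C3, C10, N9 and C6. In both, C1 and C6 are directly bonded carbonyl carbons, with O7 on C6; C3 and C10 are joined by a ring double bond; N9 carries a methyl group; and C3 carries a methyl ester. Two ring bonds break in both reactions: N9-C6 and C6-C1. These are the two bonds that hold C6 in the ring. No bond forms between atoms that were apart in the reactant. The ring opens into a chain, and the bonding along that chain is redrawn: N9-C10 rises to a double bond, C3-C10 drops to a single bond, and C1-C3 rises to a double bond; in the fragment that leaves, C6-O7 rises to a triple bond. The one group that differs is the one on C10, a trifluoromethyl group in one member and a 2-chlorophenyl group in the other. C10 belongs to neither broken bond. It stands directly next to N9, one end of N9-C6, and it is the atom shared by N9-C10 and C3-C10. The products are carbon monoxide, made of C6 and O7, and an open-chain imidoylketene, with C1 as its ketene carbon, C10 as its imine carbon and N9 as its imine nitrogen.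

The two barriers have the same kind of zero: the reactant at its lowest located minimum; at 1.0 kcal/mol or less a gap counts as too close to call; the geometries come from the gas phase for both media; every barrier below is an electronic energy at B3LYP-D3(BJ)/def2-SVP. In the gas phase the barrier is 43.3 kcal/mol for the trifluoromethyl member and 45.7 kcal/mol for the 2-chlorophenyl member: the two lie 2.4 kcal/mol apart, and the trifluoromethyl member has the lower barrier. The trifluoromethyl member comes to a barrier of 45.3 kcal/mol in a conductor-like polarizable continuum model of toluene, the 2-chlorophenyl member to one of 48.6 kcal/mol: the trifluoromethyl member has the lower barrier, by 3.3 kcal/mol. The barriers move by +2.0 kcal/mol for the trifluoromethyl member and by +2.9 kcal/mol for the 2-chlorophenyl member between the gas phase and the conductor-like model of toluene; with its sign, as the 2-chlorophenyl member's barrier less the trifluoromethyl member's, the gap reads +2.4 kcal/mol and then +3.3 kcal/mol: a move of 0.9 kcal/mol. Across 252 counted pairs of 158 reactions in this class, a barrier's move has a median size of 2.8 kcal/mol, a gap's move one of 0.3 kcal/mol, and eight of ten gaps move by no more than 0.7 kcal/mol; of the 186 pairs whose gap is called in the gas phase, the order in the conductor-like model of toluene is the same in 181, the reverse in none and too close to call in 5; the class's count takes in this pair too. If a further pair of this class is in question, the gap in the gas phase stands for the gap in the conductor-like model of toluene, give or take 0.7 kcal/mol in eight cases of ten; the barriers themselves move at least twice as far: 2.8 kcal/mol in the median against 0.3 kcal/mol; these numbers are on the change of medium alone, not on how true the continuum model is. This pair's own move of the gap, 0.9 kcal/mol, lies beyond the 0.7 kcal/mol that covers eight cases of ten; the order of the two holds, with the trifluoromethyl member the lower in the gas phase as in the conductor-like model of toluene.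

How often such an estimate holds was counted on some computed cases of the class; for further cases it may hold less often.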